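`C[C:2]1(C)[CH:5]=[CH:6][CH:1]=[CH:9][S:8]1>>C[C:2](C)=[CH:5]/[CH:6]=[CH:1]\[CH:9]=[S:8]`

`C[C:2]1(C)[S:8][CH:9]=[CH:1][CH:6]=[C:5]1C(F)F>>C[C:2](C)=[C:5](C(F)F)/[CH:6]=[CH:1]\[CH:9]=[S:8]`

One class holds both reactions shown: taken from left to right as drawn, either one is a six-electron ring opening of a 2H-thiopyran, in which the bond from sulfur to the saturated ring carbon breaks, to an open-chain thiocarbonyl compound with a cis middle double bond.

Both reactions start from the same skeleton: a six-membered ring of one sulfur and five carbons, with two methyl groups on the carbon next to the sulfur. Reading round the ring, S8 is bonded to C2, the carbon with the methyl groups, and to C9; from C9 the ring runs through C1, C6 and C5 back to C2, with double bonds at C1-C9 and C5-C6. The right-hand side of each reaction is an open chain, with S8 at one end as a thiocarbonyl sulfur and C2 with its two methyl groups at the other. The S8-C2 bond breaks. S8-C9 rises to a double bond, as do C2-C5 and C6-C1. C5-C6 drops to a single bond, and so does C1-C9. The one group that changes between the two reactions sits on C5, on both sides: a hydrogen atom in the hydrogen member, a difluoromethyl group in the difluoromethyl member. So it stands directly on an atom whose bonds change. On the left-hand side C5 is bonded to C2, the carbon whose bond to S8 breaks; on the right-hand side C5 is one end of the new double bond to C2.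

The level B3LYP-D3(BJ)/def2-SVP and the gas phase are common to the four reaction energies; the four numbers rest on the structures optimised at B3LYP-D3(BJ)/def2-SVP, on which the harmonic frequencies are computed at the same level; one definition serves both members: right-hand side less left-hand side, taken between the reactant and the product, each at its lowest located minimum; reaction energies are ranked with their signs, the more negative being the lower, and not ranked at 1.0 kcal/mol or less apart; each free energy is that of ideal gases at 1 atm and 298.15 K.

The reaction energies in electronic energy are 10.9 kcal/mol (the hydrogen member) and 19.8 kcal/mol (the difluoromethyl member); the hydrogen member's reaction energy is the lower of the two, by 8.9 kcal/mol.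

For the reaction energy in free energy the calculation returns 7.8 kcal/mol for the hydrogen member and 16.5 kcal/mol for the difluoromethyl member: the hydrogen member is lower in reaction energy by 8.7 kcal/mol.

Run the difluoromethyl member's reaction forwards and the hydrogen member's backwards, on paper: the energy of that exchange is the difluoromethyl member's reaction energy less the hydrogen member's.

On going from electronic energy to free energy the reaction energy of the hydrogen member shifts by -3.1 kcal/mol, the one of the difluoromethyl member by -3.3 kcal/mol; that takes the difference from +8.9 kcal/mol to +8.7 kcal/mol: a change of 0.2 kcal/mol.

From 205 reactions of this class 222 pairs were formed and counted: signs aside, the median is 2.8 kcal/mol for a reaction energy's shift and 0.3 kcal/mol for a difference's change, and 0.6 kcal/mol bounds the change in eight pairs out of ten; a lower member is named in electronic energy in 181 pairs; in free energy that member stays lower in 171, gives way in none, and the call is too close in 10; that count includes this pair.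

Looking ahead to the next pair of this class, the difference in free energy can be put equal to the one in electronic energy, a rule that is off by 0.6 kcal/mol or less eight times out of ten; of the 181 ranked pairs the ranking survives in 171; one reaction energy alone shifts by 2.8 kcal/mol in the median, at least double the 0.3 kcal/mol of a difference; the 0.6 kcal/mol reflects how the differences scatter, not how accurate the harmonic treatment is.

In this pair the difference changes by 0.2 kcal/mol, within the rule's 0.6 kcal/mol; in electronic energy as in free energy, the lower reaction energy belongs to the hydrogen member.

How often such an estimate holds was counted on some computed cases of the class; for further cases it may hold less often.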